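`C[B-:1](C)([CH2:4][CH:9]=[CH2:6])[N+:2](C)=[CH2:5]`

The six atoms B1, N2, C5, C6, C9 and C4 make up the ring in which the bonds change: `C[B-:1](C)([CH2:4][CH:9]=[CH2:6])[N+:2](C)=[CH2:5]>>C[B:1](C)[N:2](C)[CH2:5][CH2:6][CH:9]=[CH2:4]`.

The step drawn here, read from left to right, is a transfer of the allyl group from boron to the imine carbon within the adduct of an allylborane with an imine, over a ring of six, giving an aminoborane.

The left side is one molecule, `[CH2:6]=[CH:9][CH2:4][B-:1](C)(C)[N+:2](=[CH2:5])C`, with a formal negative charge on B1 and a formal positive charge on N2, the two atoms being joined by the B1-N2 bond. Two methyl groups sit on B1 and one methyl group sits on N2. C4, C5 and C6 are methylene carbons, and C9 carries one hydrogen. The right side is also one molecule, `[CH2:4]=[CH:9][CH2:6][CH2:5][N:2](C)[B:1](C)C`, which is uncharged and has a chain of four carbons, C5, C6, C9 and C4, attached to N2 through C5. New on the product side is the C6-C5 bond, which links the imine carbon to the terminal alkene carbon of the allyl group. Gone is the C4-B1 bond. The C6-C9 double bond drops to a single bond, the C9-C4 bond rises to a double bond, and the N2-C5 double bond drops to a single bond.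

For both reaction energies the reactant side's energy is taken off the product side's: a difference between the reactant and the product, each at its lowest located minimum; in this class one molecule becomes another; geometries, harmonic frequencies and energies are all computed at B3LYP-D3(BJ)/def2-SVP in the gas phase. This step has an electronic reaction energy of -28.4 kcal/mol; with zero-point energy it stands at -27.1 kcal/mol: a correction of +1.3 kcal/mol. The correction is a change in zero-point energy, the energy that every vibration keeps even at absolute zero: no molecule is gained or lost here, so the correction reflects stiffer or softer vibrations, not more or fewer of them. Taking every class together, over 14,077 computed steps in which one molecule becomes another, none larger than 26 non-hydrogen atoms, around a median of 0.0 kcal/mol, four in five of the corrections lie from -0.9 kcal/mol to +1.8 kcal/mol; without a class to go by, the estimate is the electronic reaction energy itself, give or take 1.8 kcal/mol. Set apart as this class, 42 counted steps show a median correction of +1.8 kcal/mol, with +1.4 kcal/mol to +2.2 kcal/mol for four in five; this step lies under that range. The reaction energy with zero-point energy of a further step of this class is estimated by its electronic reaction energy plus 1.8 kcal/mol, the margin being 0.4 kcal/mol, as far as that range reaches from the median; neither margin says how accurate a reaction energy is at this level: each measures the spread of the correction. Here the rule by the count of molecules leaves -28.4 kcal/mol as it stands, and the calculation gives -27.1 kcal/mol: a gap of 1.3 kcal/mol, inside that rule's margin of 1.8 kcal/mol. By the class's rule the estimate is -28.4 kcal/mol plus 1.8 kcal/mol, or -26.6 kcal/mol: a gap of 0.5 kcal/mol to the computed -27.1 kcal/mol, outside that rule's margin of 0.4 kcal/mol; the nearer estimate is the class's.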